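`c1ccc([N+:5](=[CH2:9])[O-:1])cc1.FC(F)[C:8]#[CH:7]`

Each of the four nitrones carries its varying group on N5, the nitrogen that also bears O1 and the methylene carbon C9. Each meets the same alkyne, `[CH:7]#[C:8]C(F)F`, in which C8 bears the difluoromethyl group and C7 bears a hydrogen. For the phenyl member the step is drawn as `c1ccc([N+:5](=[CH2:9])[O-:1])cc1.FC(F)[C:8]#[CH:7]>>FC(F)[C:8]1=[CH:7][CH2:9][N:5](c2ccccc2)[O:1]1`. Two bonds form, C9-C7 and O1-C8, and the reacting atoms O1, N5, C9, C7 and C8 make a ring of five atoms at the transition state. C9-N5 drops to a single bond, and the triple bond between C7 and C8 is drawn double in the product. The formal charges on N5 and O1 are gone from the drawn product.

The partners differ in the group on N5 alone: phenyl in `[CH2:9]=[N+:5]([O-:1])c1ccccc1`, (methoxycarbonyl)methyl in `[CH2:9]=[N+:5]([O-:1])CC(=O)OC`, ethyl in `[CH2:9]=[N+:5]([O-:1])CC` and cyclopropyl in `[CH2:9]=[N+:5]([O-:1])C1CC1`. Two groups are joined to N5 through a ring carbon, those of the phenyl and cyclopropyl members. The other two are joined through a methylene carbon, and in the (methoxycarbonyl)methyl member that carbon bears the ester group. None of the four groups stands on C7, C8 or C9.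

The forecaster assumed that the two fluorines would make the alkyne electron-poor. It reasoned that anything raising the occupied pi level of the nitrone should ease the reaction. It thought that conjugation lost on pyramidalization at N5 should add to the barrier. The forecaster expected that ethyl, with no conjugation to lose, would have the smallest barrier. Cyclopropyl should come next, since its bent bonds would conjugate with the nitrone and give up part of that on the way to the transition state. The forecaster reasoned that the ester would pull down the occupied level and put its member third. Phenyl was expected to face the greatest barrier, since its ring would conjugate directly with N5.

How high are the four barriers? Energies are given in electronic energy at ωB97M-V/def2-TZVP//B3LYP-D3(BJ)/def2-SVP in the gas phase, unless something else is named, and a barrier is counted from the complex of the two partners. The blind forecast that the barriers would rise in the order the ethyl member, the cyclopropyl member, the (methoxycarbonyl)methyl member and the phenyl member does not hold: in rising order of the barrier in electronic energy above the complex of the two partners at ωB97M-V/def2-TZVP//B3LYP-D3(BJ)/def2-SVP in the gas phase: the phenyl member, 12.3 kcal/mol; the (methoxycarbonyl)methyl member, 14.0 kcal/mol; the ethyl member, 15.3 kcal/mol, and the cyclopropyl member, 15.5 kcal/mol, about the same. Across the series the calculation finds a range of 3.2 kcal/mol between the lowest and the highest value of the barrier in electronic energy above the complex of the two partners at ωB97M-V/def2-TZVP//B3LYP-D3(BJ)/def2-SVP in the gas phase in the series.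

The next quantity to ask about is the reaction energy. In rising order of the reaction energy in electronic energy between the minima at the two ends of the path at ωB97M-V/def2-TZVP//B3LYP-D3(BJ)/def2-SVP in the gas phase: the phenyl member, -50.6 kcal/mol, and the (methoxycarbonyl)methyl member, -50.0 kcal/mol, about the same; the ethyl member, -46.9 kcal/mol; the cyclopropyl member, -45.3 kcal/mol. Does the reaction energy go along with the barrier here?

Among the four members, in every pair that differs in both, the lower barrier in electronic energy above the complex of the two partners at ωB97M-V/def2-TZVP//B3LYP-D3(BJ)/def2-SVP in the gas phase goes with the lower reaction energy between the minima at the two ends of the path; in one further pair the barrier differs though the reaction energy does not.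

The geometry of the saddle points comes next. The optimised structures have C9-C7 at 2.21 Å and O1-C8 at 2.17 Å at the transition state of the phenyl member, and beside it stands C9-C7 at 2.20 Å and O1-C8 at 2.15 Å at the transition state of the (methoxycarbonyl)methyl member. The calculation locates C9-C7 at 2.17 Å and O1-C8 at 2.12 Å at the transition state of the ethyl member, then C9-C7 at 2.14 Å and O1-C8 at 2.15 Å at the transition state of the cyclopropyl member. Does the C9-C7 distance at the transition state go along with the barrier?

Among the four members, in every pair that differs in both, the lower barrier in electronic energy above the complex of the two partners at ωB97M-V/def2-TZVP//B3LYP-D3(BJ)/def2-SVP in the gas phase goes with the longer C9-C7 distance at the transition state; in two further pairs the barrier differs though that distance does not.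

By bond order is meant the Wiberg bond order in the IAO basis, at B3LYP-D3(BJ)/def2-SVP. Measured that way, C9-C7 has made 32% of its change in bond order at the transition state of the phenyl member, and C9-C7 has made 33% of its change in bond order at the transition state of the (methoxycarbonyl)methyl member. In the remaining two members, C9-C7 has made 35% of its change in bond order at the transition state of the ethyl member, and C9-C7 has made 37% of its change in bond order at the transition state of the cyclopropyl member. For the bond from O1 to C8, O1-C8 has made 24% of its change in bond order at the transition state of the phenyl member, and O1-C8 has made 26% of its change in bond order at the transition state of the (methoxycarbonyl)methyl member. The same bond gives O1-C8 has made 27% of its change in bond order at the transition state of the ethyl member, and O1-C8 has made 27% of its change in bond order at the transition state of the cyclopropyl member. Along the path as a whole, the transition state is early in all four members.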